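The forecaster's first thought went to the drawing itself, `COC(=O)[CH:7]=[N+:2]=[N-:3].CN(C)C(=O)[C:5]#[CH:9]>>COC(=O)[C@@H:7]1[N:2]=[N:3][C:5](C(=O)N(C)C)=[CH:9]1`.

The step drawn here, read from left to right, is a 1,3-dipolar cycloaddition of a diazo compound to an alkyne.

Partner A is `COC(=O)[CH:7]=[N+:2]=[N-:3]`, which bears N2, N3 and C7, and partner B is `[CH:9]#[C:5]C(=O)N(C)C`, which bears C5 and C9.

What has to change? C7 carries the ester group and one hydrogen. It is bonded to N2, and N2 is bonded to the terminal N3. C5 carries the dimethylamide group, and C9 is the alkyne end that bears a hydrogen. Two bonds form in this step, C7-C9 and N3-C5, and a five-membered ring closes through C7, N2, N3, C5 and C9. C7-N2 drops to a single bond, and the triple bond C9-C5 becomes the carbon-carbon double bond of the ring.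

Which end should meet which? The forecaster reasoned that the dimethylamide group would pull electron density toward itself and leave C9 as the electrophilic end of the alkyne. The forecaster also reasoned that C7 would remain the nucleophilic end of the dipole despite its ester group. The forecaster concluded that C7 should pair with C9 and that this bond should be the more advanced of the two.

How high should the barrier be? The forecaster reasoned that two partners bearing carbonyl groups would be a mismatched pair. The forecaster also thought that an alkyne would give the linear dipole a less favourable geometry to wrap around than an alkene. The forecaster concluded that these two points should raise the barrier.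

Where on the path should the saddle point lie? The forecaster reasoned that forming two strong sigma bonds would release a great deal of energy. The forecaster concluded that the transition state should sit early, with both forming bonds still long. The forecaster expected N3-C5 to be clearly longer than C7-C9 at that point.

How long are the forming bonds at the saddle point? The optimised structure has C7-C9 at 2.13 Å at the transition state. The forecast of 2.25 Å for C7-C9 was 0.12 Å too long, which counts as a hit. The nitrogen side of the ring shows N3-C5 at 2.35 Å. The forecast of 2.60 Å for N3-C5 was 0.25 Å too long. The finished ring carries C7-C9 at 1.49 Å at the product end of the path and N3-C5 at 1.43 Å.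

How far have the bonds come by then? By bond order is meant the Wiberg bond order in the IAO basis, by charge the IAO charge, at B3LYP-D3(BJ)/def2-SVP. The saddle point has C7-C9 with a bond order of 0.36 at the transition state and N3-C5 with a bond order of 0.24. Inside the partners it has C7-N2 with a bond order of 1.24, C9-C5 with a bond order of 2.48 and N2-N3 with a bond order of 2.33. C7-C9 has made 34% of its change in bond order, and N3-C5 has made 22% of its change in bond order. The two forming bonds have made 28% of their change in bond order on average. The blind forecast that the transition state would be early holds: the saddle point is early. Along the path the bonds change in one stage.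

What passes between the two molecules at that point? Partner A has given up 0.11 e of charge at the transition state, and partner B has taken up 0.11 e of charge at the transition state.

Now the energies. The setting, unless another is named: electronic energy, ωB97X-D/def2-TZVP//B3LYP-D3(BJ)/def2-SVP, the gas phase, with a barrier measured from the separated molecules. Across the whole step the calculation gives a reaction energy of -45.8 kcal/mol in electronic energy between the separate, relaxed molecules of the two sides at ωB97X-D/def2-TZVP//B3LYP-D3(BJ)/def2-SVP in the gas phase.

Which orbital pair stands closer? Partner A has the HOMO of partner A at -6.8 eV at B3LYP-D3(BJ)/def2-SVP, and its empty frontier orbital is the LUMO of partner A at -2.0 eV at B3LYP-D3(BJ)/def2-SVP. Partner B has the HOMO of partner B at -6.8 eV at B3LYP-D3(BJ)/def2-SVP, and its empty frontier orbital is the LUMO of partner B at -0.9 eV at B3LYP-D3(BJ)/def2-SVP. The gap from the HOMO of partner A to the LUMO of partner B at B3LYP-D3(BJ)/def2-SVP, 5.9 eV, is larger than the gap from the HOMO of partner B to the LUMO of partner A at B3LYP-D3(BJ)/def2-SVP, 4.8 eV.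

What does it cost to reach the saddle point? The electronic distortion energy of partner A at B3LYP-D3(BJ)/def2-SVP in the gas phase, 19.6 kcal/mol, is larger than that of partner B, 8.4 kcal/mol. The 19.6 kcal/mol of electronic energy to distort partner A, the 8.4 kcal/mol of electronic energy to distort partner B and the electronic interaction energy of -16.6 kcal/mol between them add up to the barrier of 11.4 kcal/mol in electronic energy above the separated molecules at B3LYP-D3(BJ)/def2-SVP in the gas phase. The climb itself comes out as a barrier of 17.7 kcal/mol in electronic energy above the separated molecules at ωB97X-D/def2-TZVP//B3LYP-D3(BJ)/def2-SVP in the gas phase. The blind forecast of 18.0 kcal/mol for the barrier in electronic energy above the separated molecules at ωB97X-D/def2-TZVP//B3LYP-D3(BJ)/def2-SVP in the gas phase was 0.3 kcal/mol too high, which counts as a hit.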